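How high is the barrier of the step `COC[C@H:7]([C:5]#[C:1]C)[O:2][S:8]C>>COC[CH:7]=[C:5]=[C:1](C)[S@:8](C)=[O:2]`, and what does its transition state look like?

On seeing the structures the forecaster reasoned that the shift would be concerted, with a closed loop of electrons and no charge to separate. The forecaster concluded that such a step should have a barrier within easy reach. The forecaster thought that the sulfur-oxygen bond should gain strength as the oxygen would become a sulfinyl oxygen. It reasoned that the step should therefore be strongly downhill. The forecaster inferred that a strongly downhill concerted step should have an early transition state. It expected C7-O2 to be stretched there and C1-S8 to be still long.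

The step drawn here, read from left to right, is a [2,3]-sigmatropic rearrangement of a propargylic sulfenate to an allenyl sulfoxide.

The structures say what has to change. As drawn, C1-S8 forms and C7-O2 breaks. C5-C7 gains double-bond character. C1-C5 is drawn triple on the left and double on the right. O2-S8 is drawn single on the left and double on the right. The methyl group sits on C1, and the methoxymethyl group sits on C7. The atoms C1, C5, C7, O2 and S8 make up the ring of five at the transition state.

The calculation locates a saddle point with a single imaginary frequency of 280i cm-1, and the path has a single stage. The first thing to ask of that saddle point is how long the two changing bonds are. For the forming bond the calculation has a C1-S8 distance of 1.87 Å at the product end of the path and a C1-S8 distance of 2.34 Å at the transition state. The forecast of 2.40 Å for C1-S8 turned out 0.06 Å too long, which counts as a hit. For the breaking bond the optimised structures have a C7-O2 distance of 1.43 Å at the reactant end of the path and a C7-O2 distance of 1.93 Å at the transition state. The forecast of 1.95 Å for C7-O2 turned out 0.02 Å too long, which counts as a hit.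

Next comes the height of the climb. Unless something else is named, barriers are counted from the reactant at its lowest located minimum and given in free energy (low modes after Grimme, 1 atm), in the gas phase, at ωB97M-V/def2-TZVP//B3LYP-D3(BJ)/def2-SVP. In the calculation, the barrier in free energy (low modes after Grimme, 1 atm) above the reactant at its lowest located minimum in the gas phase, always with the saddle point and the minima on both sides as optimised at B3LYP-D3(BJ)/def2-SVP, comes to 20.0 kcal/mol at B3LYP-D3(BJ)/def2-SVP, 21.0 kcal/mol at PBE0-D3(BJ)/def2-SVP, 16.7 kcal/mol at PBE0-D3(BJ)/def2-TZVP, 24.9 kcal/mol at ωB97X-D/6-311+G(d,p) and 22.6 kcal/mol at ωB97M-V/def2-TZVP. The blind forecast of 19.0 kcal/mol for the barrier in free energy (low modes after Grimme, 1 atm) above the reactant at its lowest located minimum at ωB97M-V/def2-TZVP//B3LYP-D3(BJ)/def2-SVP in the gas phase turned out 3.6 kcal/mol too low. Two continuum media come next. At B3LYP-D3(BJ)/def2-SVP, in electronic energy, the SMD (solvation model based on density) continuum model of acetonitrile in place of the gas phase moves the barrier, counted from the reactant at its lowest located minimum, by 0.6 kcal/mol: the two values count as about the same. At B3LYP-D3(BJ)/def2-SVP, in electronic energy, the SMD (solvation model based on density) continuum model of toluene in place of the gas phase moves the barrier, counted from the reactant at its lowest located minimum, by 0.8 kcal/mol: the two values count as about the same. The step as a whole comes to a reaction energy of -0.2 kcal/mol between the reactant and the product, each at its lowest located minimum, in free energy (low modes after Grimme, 1 atm) at ωB97M-V/def2-TZVP//B3LYP-D3(BJ)/def2-SVP in the gas phase. The forecaster expected a strongly downhill step, but at this level it comes out close to thermoneutral.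

What remains is how far the bonds have come at the saddle point. Here by bond order is meant the Wiberg bond order in the IAO basis, by charge the IAO charge, at B3LYP-D3(BJ)/def2-SVP. The two bonds drawn as forming and breaking show a C1-S8 bond order of 0.37 at the transition state and a C7-O2 bond order of 0.44. The ring also carries a C5-C7 bond order of 1.39, an O2-S8 bond order of 1.12 and a C1-C5 bond order of 2.32. At the oxygen end of O2-S8 the charge runs from -0.51 e on O2 at the reactant end of the path to -0.67 e on O2 at the transition state. At the sulfur end it runs from 0.33 e on S8 at the reactant end of the path to 0.67 e on S8 at the transition state. As a measure of progress, C1-S8 has made 48% of its change in bond order, and C7-O2 has made 54% of its change in bond order. Then the motion across the saddle point: C1-S8 makes up 41% of the stretching of the two forming and breaking bonds in the imaginary mode, and C7-O2 makes up 59% of the stretching of the two forming and breaking bonds in the imaginary mode. On average the two forming and breaking bonds stand at 51% of their change in bond order at the transition state, with a synchronicity of 0.94 at the transition state. The blind forecast that the transition state would be early does not hold: this is a central transition state.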